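Let us take the bonds that have to be made and broken in `CC(C)(C)O[C@H:5]1[CH:3]=[CH:8][C:4]1=O>>CC(C)(C)O/[CH:5]=[CH:3]\[CH:8]=[C:4]=O`. C4-C5 breaks. Every pair of atoms bonded in the product is already bonded in the reactant, so nothing new has to be made between atoms that start apart. The double bonds have to move as well: C3-C5 rises to a double bond, C4-C8 rises to a double bond, and C8-C3 drops to a single bond. The reactant has a four-membered ring, and the product has none. The tert-butoxy group stays on C5, and the oxygen stays on C4.

As drawn, from left to right, this step is an electrocyclic ring opening of a cyclobutenone to a vinylketene.

We work from one set of structures: the saddle point and the minima on both sides were optimised at B3LYP-D3(BJ)/def2-SVP in gas phase. Every other level we bring in is a single-point energy on those geometries. How high is the barrier at the level of the optimisation? What does each of the other levels give for this saddle point? And how far does each of them stand from that first number?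

Unless something else is named, an energy here is an electronic energy at B3LYP-D3(BJ)/def2-SVP in the gas phase, and a barrier is counted from the reactant at its lowest located minimum. For the opening of the ring, the calculation gives a 34.3 kcal/mol barrier in electronic energy above the reactant at its lowest located minimum at B3LYP-D3(BJ)/def2-SVP in the gas phase. Now we change the basis set alone, and on the same geometries we write down a 32.9 kcal/mol barrier in electronic energy above the reactant at its lowest located minimum at B3LYP-D3(BJ)/def2-TZVP//B3LYP-D3(BJ)/def2-SVP in the gas phase. A different functional on that basis set brings a 36.5 kcal/mol barrier in electronic energy above the reactant at its lowest located minimum at M06-2X/def2-TZVP//B3LYP-D3(BJ)/def2-SVP in the gas phase. Another functional on the same basis set brings a 37.3 kcal/mol barrier in electronic energy above the reactant at its lowest located minimum at ωB97M-V/def2-TZVP//B3LYP-D3(BJ)/def2-SVP in the gas phase. For the last functional on our board we have two basis sets, and the first of them yields a 38.3 kcal/mol barrier in electronic energy above the reactant at its lowest located minimum at ωB97X-D/6-311+G(d,p)//B3LYP-D3(BJ)/def2-SVP in the gas phase. The second yields a 37.9 kcal/mol barrier in electronic energy above the reactant at its lowest located minimum at ωB97X-D/def2-TZVP//B3LYP-D3(BJ)/def2-SVP in the gas phase.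

Now the other end of the path, the product set against the reactant. The level of the optimisation has a reaction energy of -12.0 kcal/mol in electronic energy between the reactant and the product, each at its lowest located minimum at B3LYP-D3(BJ)/def2-SVP in the gas phase. With the basis set changed alone, we write down a reaction energy of -12.7 kcal/mol in electronic energy between the reactant and the product, each at its lowest located minimum at B3LYP-D3(BJ)/def2-TZVP//B3LYP-D3(BJ)/def2-SVP in the gas phase. The next functional brings a reaction energy of -10.0 kcal/mol in electronic energy between the reactant and the product, each at its lowest located minimum at M06-2X/def2-TZVP//B3LYP-D3(BJ)/def2-SVP in the gas phase. The one after it brings a reaction energy of -7.7 kcal/mol in electronic energy between the reactant and the product, each at its lowest located minimum at ωB97M-V/def2-TZVP//B3LYP-D3(BJ)/def2-SVP in the gas phase. Our last functional, on its two basis sets, has a reaction energy of -7.2 kcal/mol in electronic energy between the reactant and the product, each at its lowest located minimum at ωB97X-D/6-311+G(d,p)//B3LYP-D3(BJ)/def2-SVP in the gas phase. On the second basis set we write a reaction energy of -8.0 kcal/mol in electronic energy between the reactant and the product, each at its lowest located minimum at ωB97X-D/def2-TZVP//B3LYP-D3(BJ)/def2-SVP in the gas phase.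

Back to the saddle point, and to our last question, taking the levels in the same order. With B3LYP-D3(BJ)/def2-SVP as the reference, B3LYP-D3(BJ)/def2-TZVP//B3LYP-D3(BJ)/def2-SVP gives a barrier, counted from the reactant at its lowest located minimum, that is 1.4 kcal/mol lower, in electronic energy in the gas phase. We move on to the next functional: with B3LYP-D3(BJ)/def2-SVP as the reference, M06-2X/def2-TZVP//B3LYP-D3(BJ)/def2-SVP gives a barrier, counted from the reactant at its lowest located minimum, that is 2.2 kcal/mol higher, in electronic energy in the gas phase. The one after it is next on the board: with B3LYP-D3(BJ)/def2-SVP as the reference, ωB97M-V/def2-TZVP//B3LYP-D3(BJ)/def2-SVP gives a barrier, counted from the reactant at its lowest located minimum, that is 3.0 kcal/mol higher, in electronic energy in the gas phase. That leaves the two entries for our last functional. With B3LYP-D3(BJ)/def2-SVP as the reference, ωB97X-D/6-311+G(d,p)//B3LYP-D3(BJ)/def2-SVP gives a barrier, counted from the reactant at its lowest located minimum, that is 4.0 kcal/mol higher, in electronic energy in the gas phase. On the second basis set, with B3LYP-D3(BJ)/def2-SVP as the reference, ωB97X-D/def2-TZVP//B3LYP-D3(BJ)/def2-SVP gives a barrier, counted from the reactant at its lowest located minimum, that is 3.6 kcal/mol higher, in electronic energy in the gas phase.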